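Start with what the drawings commit us to, and nothing beyond them. In `CC(C)[C:1]#[N+:6][O-:7]` an isopropyl group sits on C1, and C1 is joined to N6, which carries O7. In `CS[C:8]#[C:5]C` a methylthio group sits on C8, a methyl group sits on C5, and C5 and C8 are the two ends of the triple bond. What has to be known next is how these two molecules can meet. Either alkyne carbon can go to C1, and the other one then goes to O7.

One path, called methylthio-bearing carbon at oxygen, is drawn `CC(C)[C:1]#[N+:6][O-:7].CS[C:8]#[C:5]C>>CS[c:8]1[o:7][n:6][c:1](C(C)C)[c:5]1C`: C1-C5 forms and O7-C8 forms, giving `CSc1onc(C(C)C)c1C`. The other path, called methylthio-bearing carbon at carbon, is drawn `CC(C)[C:1]#[N+:6][O-:7].CS[C:8]#[C:5]C>>CS[c:8]1[c:1](C(C)C)[n:6][o:7][c:5]1C`: C1-C8 forms and O7-C5 forms, giving `CSc1c(C(C)C)noc1C`. Both products hold a five-membered ring of three carbons, one nitrogen and one oxygen. The methylthio group stands beside the ring oxygen in one product and beside the isopropyl-bearing ring carbon in the other. The drawings stop there: they name the bonds and give no energy.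

Which pairing should one bet on from the structures alone? A blind forecast is worth hearing, and it should be tested before anyone trusts it. The forecaster reasoned that C1 would be the electrophilic end of the dipole and O7 the nucleophilic end. It reasoned that sulfur would donate lone-pair density into the triple bond and build up charge on C5. The forecaster argued that O7 would attach most naturally at the relatively electron-poor C8. The forecaster judged that the reverse pairing would be mismatched and would raise the barrier. The forecaster expected that the methylthio-bearing carbon at oxygen path would have the lower barrier, and that a definite gap would separate the two paths.

What follows is electronic energy at ωB97M-V/def2-TZVP on geometries from B3LYP-D3(BJ)/def2-SVP in the gas phase, with each barrier counted from the separated molecules, wherever nothing else is named. The order of the two barriers: the blind forecast that the methylthio-bearing carbon at oxygen path would have the lower barrier does not hold: the barrier in electronic energy above the separated molecules at ωB97M-V/def2-TZVP//B3LYP-D3(BJ)/def2-SVP in the gas phase on the methylthio-bearing carbon at oxygen path, 17.3 kcal/mol, is higher than that on the methylthio-bearing carbon at carbon path, 13.2 kcal/mol. As for the size of the gap, the blind forecast of 2.5 kcal/mol for the gap by which the methylthio-bearing carbon at oxygen path would lie below the other, both barriers taken in electronic energy above the separated molecules at ωB97M-V/def2-TZVP//B3LYP-D3(BJ)/def2-SVP in the gas phase, came out 6.6 kcal/mol too large.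

A sceptic wants that gap stated directly, from the calculation and in one line. The barrier in electronic energy above the separated molecules at ωB97M-V/def2-TZVP//B3LYP-D3(BJ)/def2-SVP in the gas phase of the methylthio-bearing carbon at carbon path lies 4.1 kcal/mol below that of the methylthio-bearing carbon at oxygen path. On that count, the methylthio-bearing carbon at carbon path is favoured over the methylthio-bearing carbon at oxygen path, of the paths computed.

What, then, can be said about the two transition states themselves? The terms need fixing before any comparison: by bond order is meant the Wiberg bond order in the IAO basis, by charge the IAO charge, at B3LYP-D3(BJ)/def2-SVP. In each saddle point the reacting atoms form a ring of five atoms. Where on the path do the two saddle points stand? The transition state is early in both paths.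

How evenly do the two new bonds develop on each path? The synchronicity at the transition state of the methylthio-bearing carbon at oxygen path, 0.77, is smaller than that at the transition state of the methylthio-bearing carbon at carbon path, 0.91. Among the forming bonds of the rival path, at the transition state of the methylthio-bearing carbon at carbon path, C1-C8 and O7-C5 are about equally far along.

What about the overall progress of those bonds, and the atoms of the dipole? The two paths are about the same in the mean share of their change in bond order that the two forming bonds have made, the charge on C1 and the charge on O7, all at the transition state.

That leaves the alkyne carbons to inspect, atom by atom. One saddle point has C5 with a charge of -0.08 e at the transition state of the methylthio-bearing carbon at oxygen path and C8 with a charge of -0.21 e. The other has C8 with a charge of -0.27 e at the transition state of the methylthio-bearing carbon at carbon path and C5 with a charge of -0.01 e.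

And what of the two products, measured against the starting molecules? The reaction energy in electronic energy between the separate, relaxed molecules of the two sides at ωB97M-V/def2-TZVP//B3LYP-D3(BJ)/def2-SVP in the gas phase on the methylthio-bearing carbon at carbon path, -84.9 kcal/mol, is lower than that on the methylthio-bearing carbon at oxygen path, -81.4 kcal/mol.

A careful reader asks for one further reading of the barriers, from the method that supplied the geometries: the barrier in electronic energy above the separated molecules at B3LYP-D3(BJ)/def2-SVP in the gas phase on the methylthio-bearing carbon at oxygen path, 11.6 kcal/mol, is higher than that on the methylthio-bearing carbon at carbon path, 8.9 kcal/mol.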